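`N#CC[C@H:2]1[CH2:9][O:4][C:3]1=O>>N#CC[CH:2]=[CH2:9].O=[C:3]=[O:4]`

`O=[C:3]1[O:4][CH2:9][C@H:2]1c1ccccn1>>O=[C:3]=[O:4].c1ccc([CH:2]=[CH2:9])nc1`

The two reactions drawn here belong to one class: read from left to right, each is a loss of carbon dioxide from a beta-lactone ([2+2] cycloreversion to an alkene).

One change between the two structures: the group on C2. The cyanomethyl member has a methylene there carrying a cyano group; the 2-pyridyl member has a pyridine ring there, joined through the ring carbon next to the ring nitrogen. Each reactant is a four-membered lactone ring. Going round it: C2, the ring carbon with the group and one hydrogen; C3, the carbonyl carbon; O4, the ring oxygen; C9, a methylene; then back to C2. Note for later: two bonds break in both reactions, C2-C3 and C9-O4, and no new connection between atoms appears. C2-C9 remains and rises to a double bond. O4-C3 remains and rises to a double bond, beside the carbonyl oxygen that C3 already holds. The changed group therefore sits directly on a reacting atom: C2 loses its bond to C3, and its bond to the group is untouched in the drawing. Products: carbon dioxide in both, built from C3, O4 and the carbonyl oxygen. The other product is an alkene with C2 and C9 as its two carbons, C9 a terminal methylene and C2 holding the group: the cyanomethyl chain for the cyanomethyl member, the pyridine ring for the 2-pyridyl member.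

The barriers are told in electronic energy, in the gas phase; no structure is optimised anew for either level: the geometries are those of B3LYP-D3(BJ)/def2-SVP; either member's barrier starts from the reactant at its lowest located minimum; gaps of 1.0 kcal/mol or less are left uncalled.

For the cyanomethyl member the barrier at B3LYP-D3(BJ)/def2-SVP is 40.3 kcal/mol, for the 2-pyridyl member it is 36.6 kcal/mol: the two lie 3.7 kcal/mol apart, and the 2-pyridyl member has the lower barrier.

The cyanomethyl member comes to a barrier of 44.3 kcal/mol at ωB97M-V/def2-TZVP, the 2-pyridyl member to one of 41.2 kcal/mol, a gap of 3.1 kcal/mol with the 2-pyridyl member as the lower.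

The change from B3LYP-D3(BJ)/def2-SVP to ωB97M-V/def2-TZVP moves the cyanomethyl member's barrier by +4.0 kcal/mol and the 2-pyridyl member's by +4.6 kcal/mol; taken as the 2-pyridyl member's barrier less the cyanomethyl member's, the gap is -3.7 kcal/mol at B3LYP-D3(BJ)/def2-SVP and -3.1 kcal/mol at ωB97M-V/def2-TZVP, a move of 0.6 kcal/mol.

Taking the counted pairs of the class together, 196 pairs of 106 reactions, the median size of a barrier's move is 6.1 kcal/mol, that of a gap's move 0.8 kcal/mol; 2.0 kcal/mol or less holds for eight of ten gaps; 151 of the pairs have a gap that is called at B3LYP-D3(BJ)/def2-SVP: at ωB97M-V/def2-TZVP the order is kept in 119 of these, turned round in 4 and too close to call in 28; this pair is among those counted.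

Where a further pair of the class comes in, the gap at ωB97M-V/def2-TZVP is estimated as the gap at B3LYP-D3(BJ)/def2-SVP, plus or minus 2.0 kcal/mol in eight cases of ten; a barrier by itself moves by 6.1 kcal/mol in the median, at least twice as far as a gap (0.8 kcal/mol); these numbers are on the change of level alone, not on how true either level is.

This pair's gap moves by 0.6 kcal/mol, within the 2.0 kcal/mol that eight of ten keep; the 2-pyridyl member has the lower barrier at B3LYP-D3(BJ)/def2-SVP and at ωB97M-V/def2-TZVP alike: the order holds.

How often such an estimate holds was counted on some computed cases of the class; for further cases it may hold less often.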